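Start with the groups you can read off the drawing, a phenyl ring at one end of the chain and an isopropyl group near the other: `CC(C)[C:2](=[CH2:4])[N-:3][N+:8]#[C:9]c1ccccc1>>CC(C)[C:2]1=[N:3][N:8]=[C:9](c2ccccc2)[CH2:4]1`. The step drawn here, read from left to right, is a 1,5-electrocyclisation of an N-vinyl nitrile imine.

What is the reactant, then? Take `CC(C)[C:2](=[CH2:4])[N-:3][N+:8]#[C:9]c1ccccc1` and walk along it from the left. C2 carries the isopropyl group and has two further partners: a double bond to C4, a methylene end with two hydrogens, and a single bond to N3. N3 bears the formal negative charge and is singly bonded to N8. N8 bears the formal positive charge and is triply bonded to C9, and C9 carries the phenyl ring. The open chain therefore runs C4, C2, N3, N8, C9: five atoms in a row, with a formal charge on each of the two nitrogen atoms. This is one molecule reacting with itself, and you need no second partner.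

Which bonds must change? Look at the two ends of that chain, C4 and C9. C9-C4 is the new bond, and it closes the chain into a ring. C2-C4 drops to a single bond. N3-C2 rises to a double bond. C9-N8 drops to a double bond.

What do you have at the end? The product `CC(C)[C:2]1=[N:3][N:8]=[C:9](c2ccccc2)[CH2:4]1` is a neutral five-membered ring with its two nitrogen atoms side by side. C4 now bears its two hydrogens as a ring methylene between C2 and C9, C2 carries the isopropyl group, and C9 carries the phenyl ring.

Both barriers are electronic energies in the gas phase, counted from the reactant at its lowest located minimum, on geometries from B3LYP-D3(BJ)/def2-SVP. 19.1 kcal/mol at B3LYP/def2-SVP, 17.2 kcal/mol at B3LYP-D3(BJ)/def2-SVP: this step's barrier moves by -1.9 kcal/mol between the two. In its class, 52 steps computed alike, the same change comes to -1.8 kcal/mol in the median and to between -2.0 kcal/mol and -1.2 kcal/mol in eight of ten: this step lies inside that span. What to allow for on a next step of this class computed alike: 0.6 kcal/mol around the barrier at B3LYP/def2-SVP with the class's median added, as in eight of ten or more of these steps. For this step the sum is 17.3 kcal/mol and the barrier at B3LYP-D3(BJ)/def2-SVP 17.2 kcal/mol: 0.1 kcal/mol apart, within the allowance; without the median added the miss is 1.9 kcal/mol; this step is itself among the 52 steps counted.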